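`COc1ccccc1[C:8]1=[C:1](Cl)[C:3](=[O:6])[C:2](=[O:9])[O:5]1>>COc1ccccc1[C:8]([C:1](Cl)=[C:3]=[O:6])=[O:5].[C-:2]#[O+:9]`

`CC(=O)c1ccc([C:8]2=[C:1](Cl)[C:3](=[O:6])[C:2](=[O:9])[O:5]2)cc1>>CC(=O)c1ccc([C:8]([C:1](Cl)=[C:3]=[O:6])=[O:5])cc1.[C-:2]#[O+:9]`

As drawn, from left to right, either reaction is a loss of carbon monoxide from a furan-2,3-dione to an alpha-oxoketene.

Same in both: the ring and everything that happens to it. The reactant has a five-membered ring of four carbons and one oxygen, running O5, C2, C3, C1, C8 and back to O5. C2 carries the carbonyl oxygen O9, C3 carries the carbonyl oxygen O6, C1 carries the chlorine, and C1 and C8 share the ring's double bond. Two bonds break: O5-C2 and C2-C3. That takes C2 out of the ring with O9 still on it, and the pair ends up as carbon monoxide. No new bond forms between separate atoms. The remaining chain reorganises: O5-C8 rises to a double bond, C1-C8 drops to a single bond, and C3-C1 rises to a double bond; in the departing pair, C2-O9 rises to a triple bond. The ring is now open. C8 is a ketone carbon with O5 as its oxygen, and C1, still with its chlorine, belongs to the ketene unit with C3 and O6. Products: the alpha-oxoketene and carbon monoxide.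

What changes is the aryl group on C8. The 2-methoxyphenyl member has a methoxy group on the phenyl carbon next to the one bonded to C8. The 4-acetylphenyl member has an acetyl group on the phenyl carbon opposite that one. C8 keeps all its neighbours as drawn, and it is bonded to O5, the atom that loses C2. The methoxy and acetyl groups themselves sit further off from the reacting atoms.

Two barriers that lie 1.0 kcal/mol or less apart count as too close to call; both members' barriers are counted from the reactant at its lowest located minimum; the numbers compared are electronic energies at B3LYP-D3(BJ)/def2-SVP; both media are asked on one set of geometries, optimised in the gas phase. In the gas phase the calculation gives 33.4 kcal/mol for the 2-methoxyphenyl member and 35.0 kcal/mol for the 4-acetylphenyl member; the gap is 1.6 kcal/mol, and the lower barrier is the 2-methoxyphenyl member's. The 2-methoxyphenyl member comes to a barrier of 36.6 kcal/mol in a conductor-like polarizable continuum model of acetonitrile, the 4-acetylphenyl member to one of 37.7 kcal/mol: the 2-methoxyphenyl member has the lower one, by 1.1 kcal/mol. The 2-methoxyphenyl member's barrier moves by +3.2 kcal/mol from the gas phase to the conductor-like model of acetonitrile, the 4-acetylphenyl member's by +2.7 kcal/mol: the gap (the 4-acetylphenyl member's barrier less the 2-methoxyphenyl member's) goes from +1.6 kcal/mol to +1.1 kcal/mol and so moves by 0.5 kcal/mol. For the 345 pairs counted in this class, which 238 reactions make up, the sizes of the moves have these medians: 3.0 kcal/mol for a barrier, 0.4 kcal/mol for a gap; for eight of ten gaps the move is 0.9 kcal/mol or less; where the gap is called in the gas phase, in 196 pairs, the order holds in the conductor-like model of acetonitrile in 183, turns in none and is too close to call in 13; the count holds this pair too. For a further pair of this class, what the gap is in the gas phase serves as the estimate in the conductor-like model of acetonitrile, and 0.9 kcal/mol is what eight of ten keep within; a single barrier is another matter: its median move, 3.0 kcal/mol, is at least twice the gap's, 0.4 kcal/mol; these numbers leave aside how near the continuum model comes to the truth. This pair's gap moves by 0.5 kcal/mol, within the 0.9 kcal/mol that eight of ten keep; the pair's order holds: the 2-methoxyphenyl member has the lower barrier in the gas phase and in the conductor-like model of acetonitrile.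

How often such an estimate holds was counted on some computed cases of the class; for further cases it may hold less often.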